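Note to self on this step: `c1c2CN(C(c3cc([c:1]([cH:4][cH:8]3)O)OC)=O)CCc2cc(OC)c1OC1CCCC1.[CH3:5]>>C1CC(CC1)Oc1c(OC)cc2CCN(C(=O)C3=CC(OC)=[C:1]([C@@H:4]([CH:8]3)[CH3:5])O)Cc2c1`. The forecaster thought that the methyl radical would attack a ring carbon and give a cyclohexadienyl radical. The change drawn is an attack of a small carbon radical on a carbon of a six-membered aromatic ring. As drawn, the ring in question bears the hydroxyl group on C1, with C4 next to C1 and C8 next to C4. C5 is the methyl carbon, and C4-C5 is the one bond marked as forming. In the product C4 carries the methyl group and a hydrogen, and C8 is drawn as the radical carbon.

The forecaster pictured C4 turning tetrahedral and the unpaired electron spreading over C8 and the ring positions conjugated with it. The forecaster argued that the new carbon-carbon bond and the delocalised radical should pay for breaking up the aromatic ring, so the transition state should come early. The forecaster reasoned that a carbon carrying only hydrogen would be open to attack. The forecaster judged that polar effects would be small for a nearly neutral radical. The forecaster expected a barrier close to that of addition to a simple benzene ring and perhaps slightly lower because the substituted ring would delocalise the developing spin better. The forecaster reasoned that joining two species into one would add an entropy cost to the electronic barrier. The forecaster concluded that the forming C4-C5 bond should be long at the saddle point, well beyond a normal single bond.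

Now the numbers. The source of the energies and geometries is the neural network potential OrbMol v2. Barriers count from the separated molecules, in gas-phase free energy (298 K, 1 atm, Grimme's treatment of low modes).

On height, this step has a 19.2 kcal/mol barrier. The blind forecast of 16.0 kcal/mol for the barrier was 3.2 kcal/mol too low. The overall balance of the step is a reaction energy of -3.2 kcal/mol, between the separated, relaxed molecules of the two sides. The path began from a single starting conformer.

Next, the ring around the attacked carbon. The calculation yields C8-C4 measuring 1.39 Å at the reactant end of the path, C8-C4 at 1.42 Å in the transition structure and C8-C4 at 1.50 Å at the product end. For the other ring bond on that carbon, the optimised structures show a C4-C1 length of 1.38 Å at the path's reactant end, C4-C1 at 1.40 Å in the transition structure and C4-C1 at 1.49 Å at the path's end.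

The new bond remains. Computed geometries give C4-C5 at 1.54 Å at the product end and C4-C5 at 2.16 Å at the saddle point. The guess of 2.27 Å for C4-C5 ended up 0.11 Å too long. The potential mimics ωB97M-V in def2-TZVPD. The energy of the separated reactants was raised by four tenths of a kcal/mol, a correction fitted to DFT on steps of this kind.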